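Look at the drawn structures first: `C([CH2:6]n1c(c(Cc2cc(Cl)cc(c2)Cl)c(n1)C(C)C)C)O.[N:5]1([O:2])C(c2ccccc2C1=O)=O>>CC(c1c(Cc2cc(cc(c2)Cl)Cl)c(C)n([CH:6]CO)n1)C.[OH:2][N:5]1C(c2c(cccc2)C1=O)=O`. On the left you have the substrate, a five-membered ring with two adjacent nitrogens. The ring carbons carry a methyl group, a dichlorobenzyl group and an isopropyl group. One ring nitrogen carries a two-carbon chain that ends in a hydroxyl group, and C6 is the chain carbon bonded to that nitrogen. On the right stands the phthalimide oxyl. Its O2 is bonded to N5, and N5 lies between two carbonyl groups.

What changes? C6-H6 breaks and H6-O2 forms.

This is a hydrogen atom transfer to the phthalimide N-oxyl radical.

The forecaster was given the drawings, the changing bonds, the method and the questions, and no number. What would you reason from that? The forecaster reasoned that the radical at C6 would gain some help from the lone pair of the neighbouring ring nitrogen. It reasoned that this lone pair would be largely committed to the ring, so the C6-H6 bond should stay fairly strong. The forecaster thought that the new oxygen-hydrogen bond would be relatively weak, and it expected a mildly uphill step. It expected the ring nitrogen to donate charge into the transition state and give some polar stabilisation. The forecaster judged that weak contacts between the reactants would be partly lost at the saddle point, which should raise the barrier. The forecaster then judged from these effects how high the barrier should be. The forecaster reasoned that an uphill step should give a somewhat late transition state, with H6 moved past the midpoint. It guessed a length for each of the two bonds.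

How high is the climb? Barriers count from the complex of both partners, in gas-phase electronic energy. Behind both geometries and energies stands the neural network potential OrbMol v2. The potential aims to copy ωB97M-V with def2-TZVPD. Each electronic energy includes a correction from a small network taught on similar steps at the potential's target DFT level. The step comes out with a barrier of 23.9 kcal/mol. The blind forecast of 15.0 kcal/mol for the barrier lies 8.9 kcal/mol under the calculated value. The start is one located arrangement of the partners, in one conformer, which need not be the lowest.

Next comes a reaction energy of 12.2 kcal/mol between the two end minima, where the products lie together as one complex.

What about the bond beside the oxygen that receives H6? You get N5-O2 measuring 1.25 Å at the reactant end, N5-O2 measuring 1.33 Å at the transition state and N5-O2 measuring 1.37 Å at the path's product end.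

And the carbon side? You find C6-H6 of length 1.09 Å at the start of the path, against C6-H6 measuring 1.32 Å at the saddle. The forecast of 1.30 Å for C6-H6 is 0.02 Å shorter than the calculated value.

Now the oxygen side. Here the calculation finds H6-O2 of length 0.98 Å at the product end, against H6-O2 measuring 1.22 Å at the saddle point. The forecast of 1.21 Å for H6-O2 is 0.01 Å shorter than the calculated value. The electronic energies hold no zero-point energy, while a hydrogen moves in this step.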